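I read the drawing: `c1ccc([N+:9](=[CH2:4])[O-:1])cc1.CC[C:5]#[CH:6]>>CC[C:5]1=[CH:6][CH2:4][N:9](c2ccccc2)[O:1]1`. On the left, N9 carries a phenyl ring and a formal positive charge. O1 sits on N9 and holds the formal negative charge. C4 is a methylene end, double-bonded to N9. On the other partner, C5 bears an ethyl group and C6 bears a hydrogen. C6-C5 is the triple bond.

The step drawn here, read from left to right, is a 1,3-dipolar cycloaddition of a nitrone to an alkyne.

Now I list the changes. Two bonds form: C4-C6 and O1-C5. I note the pairing: the methylene end C4 joins C6, the carbon with the hydrogen, and O1 joins C5, the carbon with the ethyl group. C4-N9 drops to a single bond. C6-C5 is drawn double on the right. The ring on the right has five members, and I walk round it: C5, C6, C4, N9, O1, then back to C5. The phenyl ring stays on N9. The ethyl group stays on C5. The formal charges on N9 and O1 are gone from the drawing.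

That is all the drawing gives me. Now I need terms for the numbers. Here the level is B3LYP-D3(BJ)/def2-SVP in the gas phase, energies are told in electronic energy and a barrier is measured from the complex of the two partners, save where something else is named. The charges are IAO charges and the bond orders are of Wiberg's kind, in the IAO basis.

I take C4-C6 and O1-C5 as my two gauges. Where does the transition state lie? The transition state lies at 37% of the stretch of the path in which the bonds change. What do C4-C6 and O1-C5 look like there? 37% of the way along the stretch of the path in which the bonds change, the electronic energy at B3LYP-D3(BJ)/def2-SVP in the gas phase lies 11.9 kcal/mol above the complex of the two partners; C4-C6 measures 2.20 Å (bond order 0.33), O1-C5 measures 2.24 Å (0.24).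

How high is the barrier? The calculation gives a barrier of 11.9 kcal/mol at B3LYP-D3(BJ)/def2-SVP in the gas phase, in electronic energy, above the complex of the two partners. Beside it I set a barrier of 14.9 kcal/mol at ωB97M-V/def2-TZVP//B3LYP-D3(BJ)/def2-SVP in the gas phase, in electronic energy, above the complex of the two partners.

How far have the forming bonds come at that point? At the transition state the two forming bonds stand, on average, at 28% of their change in bond order; under 40% counts as early and over 60% as late, so it is early; the per cent of the stretch measures something else, the place on the way.

I note one thing about the whole path and commit to it. Along the path the bonds change in one stage.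

I turn again to C4-C6 and O1-C5, now on the other side of the transition state. 97% of the way along the stretch of the path in which the bonds change, the electronic energy at B3LYP-D3(BJ)/def2-SVP in the gas phase lies 37.5 kcal/mol below the complex of the two partners; C4-C6 measures 1.54 Å (bond order 0.99), O1-C5 measures 1.49 Å (0.94). The point at 97% of that stretch is not the path's end: its energy stands 11.5 kcal/mol above the minimum at the product end of the path. The step has a -49.0 kcal/mol reaction energy at B3LYP-D3(BJ)/def2-SVP in the gas phase, in electronic energy, between the minima at the two ends of the path.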